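The reaction as drawn, `CC(=O)[C-:4]([N+:3](c1c(F)c(F)c(F)c(F)c1F)=[CH2:1])[C:9](C)=[O:7]>>CC(=O)[C:4]1=[C:9](C)[O:7][CH2:1][N:3]1c1c(F)c(F)c(F)c(F)c1F`, opens with what stands on the reacting atoms of the reactant: C4 carries the formal negative charge and bears two acetyl groups, N3 carries the formal positive charge and bears a pentafluorophenyl group, and C1 is a methylene end double-bonded to N3. The step drawn here, read from left to right, is a ring closure of an acyl azomethine ylide to a 4-oxazoline. One of the two acetyl groups on C4 takes part in the change: its carbonyl carbon is C9, its oxygen is O7, and C9 also holds a methyl group. The one bond drawn as new is C1-O7, which joins the methylene end to that carbonyl oxygen. C4-C9 rises to a double bond, N3-C1 drops to a single bond, and C9-O7 drops to a single bond. Reactant and product are isomers. The product is a neutral five-membered ring of C4, C9, O7, C1 and N3, with both formal charges gone. Its C1 is a methylene carbon between oxygen and nitrogen. One end of its carbon-carbon double bond, C4, bears N3 and the remaining acetyl group; the other end, C9, bears O7 and the methyl group. The transition state is s-trans: the oxygen of the non-reacting carbonyl group on C4 lies on the side of its bond to C4 away from the forming double bond C4-C9. Nothing was optimised in a solvent model: the gas-phase geometries are kept, and the energy in such a model is computed on them as they are; barriers are told in electronic energy, at B3LYP-D3(BJ)/def2-SVP; barriers are heights above the reactant at its lowest located minimum. This step has a barrier of 1.4 kcal/mol in the gas phase and one of 1.8 kcal/mol in a conductor-like polarizable continuum model of toluene, a shift of +0.4 kcal/mol with the change of medium. Across the 43 steps counted in this class, a median shift of +0.6 kcal/mol is found, and a span of +0.2 kcal/mol to +1.0 kcal/mol for eight of ten; this step, itself counted, lies within that span. As for a further step of this class, the barrier in the conductor-like model of toluene is estimated as the one in the gas phase plus 0.6 kcal/mol, in most cases within 0.4 kcal/mol, the farthest that the span runs from its median; what the margin covers is the shift's spread among the counted steps, not a model's error; with 0.4 kcal/mol of margin on 0.6 kcal/mol, eight cases of ten share the sign of the shift, while its size runs from +0.2 kcal/mol to +1.0 kcal/mol. For the step at hand, 1.4 kcal/mol plus 0.6 kcal/mol gives 2.0 kcal/mol, while the conductor-like model of toluene gives 1.8 kcal/mol; the gap, 0.2 kcal/mol, lies inside the margin; with nothing added the gap would be 0.4 kcal/mol.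

How often such an estimate holds was counted on some computed cases of the class; for further cases it may hold less often.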